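Notes to self, reading the groups straight off `COC(=O)[C:3]1=[CH:1][C@@H:9]2[C@@](C)(Cl)C[C@H:5]1[O:4][C:7]2=O>>COC(=O)[C:3]1=[CH:5]C[C@](C)(Cl)[CH:9]=[CH:1]1.O=[C:7]=[O:4]`. C3 carries the methyl ester group and is double-bonded to C1, a ring carbon with one hydrogen. C1 is bonded to C9, and C3 is bonded to C5; each of these two bears one hydrogen. C9 also holds the carbonyl carbon C7 and sits beside the ring carbon that has the methyl group and the chlorine. C5 also holds O4 and sits beside the ring's methylene carbon. As drawn, from left to right, this step is a retro-Diels-Alder loss of carbon dioxide from the bicyclic adduct of a 2-pyrone and an alkene.

The reactant is one bicycle: a six-membered carbon ring spanned across by a two-atom lactone bridge. Three links of two atoms each run between C5 and C9: C3 and C1, the methylene carbon and the chlorine-bearing carbon, and O4 and C7, with O4 on C5 and C7 on C9. Two bonds break, C9-C7 and C5-O4, and these cut the whole lactone link out of the bicycle, along with the carbonyl oxygen on C7. O4-C7 rises to a double bond, and C7 now bears two double bonds to oxygen in `O=C=O`. In the carbon ring, C1-C3 drops to a single bond, C9-C1 rises to a double bond and C3-C5 rises to a double bond. The ring of `COC(=O)[C:3]1=[CH:5]C[C@](C)(Cl)[CH:9]=[CH:1]1` is a cyclohexadiene, and C5 and C9 are now alkene carbons, each with one hydrogen.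

Measured from the reactant at its lowest located minimum, the two barriers share one level, B3LYP-D3(BJ)/def2-SVP, which also gave geometries and harmonic frequencies; the gas counts as ideal, 1 atm, 298.15 K; in this class one molecule passes through the saddle point. Zero-point energy, thermal enthalpy and entropy all change on the way up; the first two changes, and minus the temperature times the third, make the electronic barrier a free energy of activation. In free energy the barrier of this step reads 28.9 kcal/mol, in electronic energy 31.9 kcal/mol: they differ by the correction, -3.0 kcal/mol. By itself the entropy term is -0.7 kcal/mol: on one molecule's way to the saddle point, translation and nearly all rotation stay as they were. Among 244 steps of this class the correction runs from -3.5 kcal/mol to -2.6 kcal/mol in four cases of five, with -3.0 kcal/mol as its median; the step told here lies inside that range. To estimate a further step of this class, take 3.0 kcal/mol off its electronic barrier and expect to be within 0.5 kcal/mol, as for at least four in five counted steps. 31.9 kcal/mol less 3.0 kcal/mol leaves 28.9 kcal/mol; computed: 28.9 kcal/mol; the gap, 0.0 kcal/mol, lies inside the margin.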